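`CC[C:1](=[C:8]=[O:5])[C:7](C)=[O:3].C[C:10]#[CH:9]>>CC[c:1]1[c:8](=[O:5])[cH:9][c:10](C)[o:3][c:7]1C`

`COC[C:1](=[C:8]=[O:5])[C:7](C)=[O:3].C[C:10]#[CH:9]>>COC[c:1]1[c:8](=[O:5])[cH:9][c:10](C)[o:3][c:7]1C`

Each of the two reactions drawn here, read from left to right, is a [4+2] cycloaddition of an alpha-oxoketene with an alkyne to a 4H-pyran-4-one.

The one change: C1 carries an ethyl group in the ethyl member and a methoxymethyl group in the methoxymethyl member, and nothing else differs between the two drawings. In both members the left-hand molecule is an alpha-oxoketene: C1 is double-bonded to C8, C8 is double-bonded to O5, and C1 also holds C7, an acetyl carbon with its carbonyl oxygen O3 and a methyl group. The partner in both is propyne, with the terminal carbon C9 and the methyl-bearing carbon C10 joined by a triple bond. Two bonds form: O3-C10 and C8-C9. Nothing breaks outright. C10-C9 goes from a triple to a double bond, O3-C7 drops to a single bond, C1-C8 drops to a single bond, and C7-C1 rises to a double bond. The changed group stands on C1, which gets no new bond of its own; C1 is directly bonded to C8, an end of a new bond, and to C7. Each product has a six-membered ring containing one oxygen atom. Around it run O3, C7, C1, C8, C9 and C10; C8 carries O5 as a ring carbonyl, C7 and C10 each carry a methyl group, C9 a hydrogen, and C1 the ethyl or methoxymethyl group.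

The geometries come from B3LYP-D3(BJ)/def2-SVP for both kinds of energy, the harmonic frequencies from the same level; which barrier is the lower is said only for gaps over 1.0 kcal/mol; for either member a barrier is the height above the separated molecules; the level and the medium stay the same throughout: B3LYP-D3(BJ)/def2-SVP, in the gas phase; 298.15 K and 1 atm, ideal gas, are the conditions of the free energies; from two separated molecules a barrier in free energy also counts the free motion that is lost when the two move as one at the saddle point, which the electronic energy leaves out.

For the ethyl member the barrier in electronic energy is 16.0 kcal/mol, for the methoxymethyl member it is 13.4 kcal/mol; between the two lies a gap of 2.6 kcal/mol, the methoxymethyl member being the lower.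

In free energy the barrier is 28.7 kcal/mol for the ethyl member and 26.4 kcal/mol for the methoxymethyl member; the gap is 2.3 kcal/mol, and the lower barrier is the methoxymethyl member's.

Going from electronic energy to free energy, the barrier of the ethyl member moves by +12.7 kcal/mol, that of the methoxymethyl member by +13.0 kcal/mol: the gap (the methoxymethyl member's barrier less the ethyl member's) goes from -2.6 kcal/mol to -2.3 kcal/mol and so moves by 0.3 kcal/mol.

With 299 pairs of 216 reactions of this class counted, the median size of a barrier's move is 12.7 kcal/mol, that of a gap's move 0.5 kcal/mol; 0.8 kcal/mol or less holds for eight of ten gaps; among the 196 pairs with a called gap in electronic energy the order is the same in free energy for 170, the other way round for none and too close to call for 26; this pair is one of those counted.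

For a further pair of this class, what the gap is in electronic energy serves as the estimate in free energy, and 0.8 kcal/mol is what eight of ten keep within; the barriers themselves move at least twice as far: 12.7 kcal/mol in the median against 0.5 kcal/mol; these numbers are on the change of the kind of energy alone, not on how true the harmonic treatment is.

Here the gap moves by 0.3 kcal/mol and so lies within the 0.8 kcal/mol that eight of ten keep; the methoxymethyl member has the lower barrier in electronic energy and in free energy alike: the order holds.

How often such an estimate holds was counted on some computed cases of the class; for further cases it may hold less often.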